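Start with what is drawn: `O=[C:3]=[CH:4]Cl.O=[N+]([O-])c1cccc([CH:1]=[O:2])c1>>O=[N+]([O-])c1cccc([C@@H:1]2[C@H:4](Cl)[C:3](=O)[O:2]2)c1`. On the left is the ketene `O=[C:3]=[CH:4]Cl`. Its carbon C4 carries a chlorine and a hydrogen and is double-bonded to C3. C3 carries the ketene oxygen through a second double bond, so C3 has only two neighbours, C4 and that oxygen. Beside it is the aldehyde `[O:2]=[CH:1]c1cccc([N+](=O)[O-])c1`. Its carbon C1 carries a hydrogen, is double-bonded to O2 and is attached to a benzene ring, and O2 has C1 as its only neighbour. That ring bears a nitro group in the meta position, so one ring carbon separates the carbon holding the nitro group from the carbon holding C1. The nitrogen of that group carries a formal plus charge and one of its oxygens a formal minus charge, and neither atom is among the labelled ones. The chlorine thus stands directly on one reacting carbon and the aryl ring directly on the other.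

The product is `O=[C:3]1[O:2][C@H:1](c2cccc([N+](=O)[O-])c2)[C@@H:4]1Cl`, and it holds a four-membered ring of three carbons and one oxygen. Reading the labels across the arrow, C4-C1 forms and C3-O2 forms. C4-C3 drops to a single bond, and C1-O2 drops to a single bond. C3 keeps its outer oxygen as a carbonyl group, the chlorine stays on C4 and the aryl ring stays on C1. C1 and C4 each end up with four different groups. The step drawn here, read from left to right, is a [2+2] cycloaddition of a ketene with a carbonyl compound to a beta-lactone.

Two conventions come in here. Barriers are counted from the complex of the two partners; unless something else is named they are given in electronic energy, in the gas phase, at B3LYP-D3(BJ)/def2-SVP. The bond orders are of Wiberg's kind, in the IAO basis and the charges are IAO charges.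

Now follow the path from the reactant end, with an eye on C3, O2, C4 and C1. Where does the transition state lie? The transition state lies at 23% of the stretch of the path in which the bonds change. Judged by how far the bond changes have come, the transition state is early. What do C3-O2 and C4-C1 look like at that place? 23% into the stretch of the path in which the bonds change, the electronic energy at B3LYP-D3(BJ)/def2-SVP in the gas phase stands at 19.6 kcal/mol above the complex of the two partners; C4-C1 is 2.47 Å long (bond order 0.21), C3-O2 is 1.72 Å long (0.49). How high is the climb? The calculation gives a barrier in electronic energy above the complex of the two partners at B3LYP-D3(BJ)/def2-SVP in the gas phase that comes to 19.6 kcal/mol. Beside it stands a barrier in electronic energy above the complex of the two partners at ωB97M-V/def2-TZVP//B3LYP-D3(BJ)/def2-SVP in the gas phase that comes to 23.5 kcal/mol. Along the path the bonds change in one stage.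

What has become of C4-C1 and C3-O2 towards the close of the stretch? 99% into the stretch of the path in which the bonds change, the electronic energy at B3LYP-D3(BJ)/def2-SVP in the gas phase stands at 10.8 kcal/mol below the complex of the two partners; C4-C1 is 1.62 Å long (bond order 0.91), C3-O2 is 1.39 Å long (0.97). The point at 99% of that stretch is not the path's end: its energy stands 15.8 kcal/mol above the minimum at the product end of the path. The step has a reaction energy of -26.6 kcal/mol in electronic energy between the minima at the two ends of the path at B3LYP-D3(BJ)/def2-SVP in the gas phase.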